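In the pyrone `O=c1o[cH:7][c:4](Cl)[cH:8][cH:2]1`, C7 carries the ring oxygen, C2 stands next to the carbonyl carbon of the lactone, and the chlorine sits on C4, between C7 and C8. In the alkyne `CS[C:5]#[CH:3]`, the methylthio group sits on C5, and C3 carries a hydrogen. The reaction as drawn is `O=c1o[cH:7][c:4](Cl)[cH:8][cH:2]1.CS[C:5]#[CH:3]>>CS[C:5]1=[CH:3][C@@H:7]2OC(=O)[C@H:2]1[CH:8]=[C:4]2Cl`. As drawn, from left to right, this step is a Diels-Alder reaction of a 2-pyrone with an alkyne. The new bonds are C2-C5 and C7-C3, and the product is a bridged bicyclic lactone in which the lactone unit spans C2 and C7. In the drawn structures, C2-C8 and C4-C7 drop to single bonds, C3-C5 drops from a triple to a double bond, and C8-C4 gains double-bond character.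

The forecaster reasoned that the methylthio group would push electron density toward C3 and that C7 would be the electrophilic terminus. Bonding C3 to C7 should therefore pair the nucleophilic end with the electrophilic one. The chlorine on C4 was thought to lower the acceptor level of the pyrone. The alkyne was expected to be a poorer partner than an alkene because it would have to bend, and the pyrone should give up some of its delocalisation. For the overall energy, the forecaster reasoned that two new sigma bonds in place of two pi bonds would be strongly favourable. Loss of the cyclic delocalisation and the cost of the bridged framework should offset part of that gain. The step should still be clearly downhill, though short of the value for an open-chain diene.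

The saddle point of this step can be quoted as several numbers, all of them correct. From here on, what follows is electronic energy at ωB97M-V/def2-TZVP on geometries from B3LYP-D3(BJ)/def2-SVP in the gas phase wherever nothing else is named, with each barrier counted from the separated molecules. The calculation starts from a barrier in electronic energy above the separated molecules at ωB97M-V/def2-TZVP//B3LYP-D3(BJ)/def2-SVP in the gas phase that comes to 21.5 kcal/mol. Concerning the height of this saddle point, the blind forecast of 24.0 kcal/mol for the barrier in electronic energy above the separated molecules at ωB97M-V/def2-TZVP//B3LYP-D3(BJ)/def2-SVP in the gas phase came out 2.5 kcal/mol too high.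

Zero-point energy is the vibrational energy that a molecule keeps even at absolute zero. With this term in place, the calculation has a barrier in electronic energy with zero-point energy above the separated molecules at ωB97M-V/def2-TZVP//B3LYP-D3(BJ)/def2-SVP in the gas phase that comes to 22.0 kcal/mol. Enthalpy brings a barrier in enthalpy above the separated molecules at ωB97M-V/def2-TZVP//B3LYP-D3(BJ)/def2-SVP in the gas phase that comes to 21.8 kcal/mol. The move to free energy opens with a barrier in free energy (harmonic, 1 atm) above the separated molecules at ωB97M-V/def2-TZVP//B3LYP-D3(BJ)/def2-SVP in the gas phase that comes to 34.1 kcal/mol. With the low modes treated apart, the figure is a barrier in free energy (low modes after Grimme, 1 atm) above the separated molecules at ωB97M-V/def2-TZVP//B3LYP-D3(BJ)/def2-SVP in the gas phase that comes to 35.1 kcal/mol. Changing the standard state brings a barrier in free energy (harmonic, 1 M) above the separated molecules at ωB97M-V/def2-TZVP//B3LYP-D3(BJ)/def2-SVP in the gas phase that comes to 32.2 kcal/mol for harmonic modes. For the low-mode treatment, it brings a barrier in free energy (low modes after Grimme, 1 M) above the separated molecules at ωB97M-V/def2-TZVP//B3LYP-D3(BJ)/def2-SVP in the gas phase that comes to 33.2 kcal/mol.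

The path closes with a reaction energy in electronic energy between the minima at the two ends of the path at B3LYP-D3(BJ)/def2-SVP in the gas phase that comes to -35.0 kcal/mol. The same two minima show a reaction energy in electronic energy between the minima at the two ends of the path at ωB97M-V/def2-TZVP//B3LYP-D3(BJ)/def2-SVP in the gas phase that comes to -38.8 kcal/mol. The separated species show a reaction energy in electronic energy between the separate, relaxed molecules of the two sides at ωB97M-V/def2-TZVP//B3LYP-D3(BJ)/def2-SVP in the gas phase that comes to -44.8 kcal/mol. The blind forecast of -22.0 kcal/mol for the reaction energy in electronic energy between the separate, relaxed molecules of the two sides at ωB97M-V/def2-TZVP//B3LYP-D3(BJ)/def2-SVP in the gas phase came out 22.8 kcal/mol too high.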